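Bonds to make in `C=CC[N+:9](=[CH2:8])[O-:1].O=C1OC[CH:4]=[CH:6]1>>C=CC[N:9]1[CH2:8][C@H:4]2COC(=O)[C@H:6]2[O:1]1`: C8-C4 and O1-C6. On the other side of the ledger, C8-N9 drops to a single bond and C4-C6 drops to a single bond; nothing breaks outright. The step drawn here, read from left to right, is a 1,3-dipolar cycloaddition of a nitrone to an alkene.

Left side, the nitrone `C=CC[N+:9](=[CH2:8])[O-:1]`: N9 carries a formal plus charge and an allyl group, O1 carries a formal minus charge, and C8 is a methylene end, double-bonded to N9. The alkene partner `O=C1[CH:6]=[CH:4]CO1` is a five-membered unsaturated lactone, its ring made of the carbonyl carbon, the ring oxygen, a methylene carbon, C4 and C6. C4 and C6 each bear one hydrogen. C6 is attached to the carbonyl carbon, C4 to the ring methylene.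

Right side, `C=CC[N:9]1[CH2:8][C@H:4]2COC(=O)[C@H:6]2[O:1]1` is one neutral bicyclic molecule, with no formal charge left on N9 or O1. Its new five-membered ring runs N9, C8, C4, C6, O1 and shares the C4-C6 edge with the lactone. C6 now bears O1, C4 now bears C8, and both are drawn as stereocentres.

A reaction energy is the difference between the separate, relaxed molecules of the two sides; the geometries come from B3LYP-D3(BJ)/def2-SVP and stay the same at both levels; electronic energies in the gas phase are used throughout. The reaction energy of this step is -29.0 kcal/mol at M06-2X/def2-TZVP, -30.9 kcal/mol at ωB97M-V/def2-TZVP, a shift of -1.9 kcal/mol. For this class (482 counted steps), the same change of level shifts the reaction energy by -1.6 kcal/mol in the median, by -2.5 kcal/mol to -0.8 kcal/mol in eight of ten; among those counted, this step lies inside that span. As to a further step of the class, take 1.6 kcal/mol off the value at M06-2X/def2-TZVP, and the result estimates that step's reaction energy at ωB97M-V/def2-TZVP, give or take 0.9 kcal/mol, that span's farthest reach from its median; what the margin covers is the shift's spread among the counted steps, not the error of either level. This step by the rule: -29.0 kcal/mol less 1.6 kcal/mol comes to -30.6 kcal/mol; the calculation at ωB97M-V/def2-TZVP has -30.9 kcal/mol, a gap of 0.3 kcal/mol, inside the margin.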